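`c1([O:8][C@@H:7]2[O:5][CH2:9][C@H:10]([C@@H:11]([C@H:2]2[OH:1])[OH:6])[O:3]C)cc2c(cc1)cccc2`

We start with what hangs on the ring: a methoxy group on C10, a naphthyloxy group on C7 through O8, and hydroxyl groups on C2 and C11. `c1([O:8][C@@H:7]2[O:5][CH2:9][C@H:10]([C@@H:11]([C@H:2]2[OH:1])[OH:6])[O:3]C)cc2c(cc1)cccc2`

No bond forms or breaks: this is a tetrahydropyran ring leaving its chair. We walk the ring on the board from C10 through C9, O5, C7, C2 and C11, and then back to C10. C9 is the bare methylene of the ring, O5 is the ring oxygen, and C7 holds both O5 and O8, which makes it the acetal carbon. The naphthalene unit reaches out from C7, and the hydroxyl on C2 sits next door to it. Behind the coordinates and energies stands OrbMol v2, which is a neural network potential.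

The drawing leaves us with questions. What shapes does this ring visit, and where do its oxygen substituents stand at the start? Is this chair the lower of the pair? How far does the ring pucker along the way? Does H6, the hydroxyl hydrogen on O6, come toward the ring oxygen O5?

The two minima are a chair and a boat-like form. In the chair, O3 on C10 is axial, O8 on C7 is axial, O1 on C2 is axial and O6 on C11 is axial. Whether this chair is the lower of the ring's two chairs was not computed. The total pucker of the ring reads 0.55 Å at the transition state, against 0.55 Å in the chair and 0.77 Å in the boat-like form. H6···O5 runs from 3.3 Å in the chair to 2.9 Å in the transition structure and to 2.2 Å in the boat-like form.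

Now we turn to the energies and put them in a column beside the shapes. The scale is gas-phase electronic energy, from the first minimum, except where stated. At the top of the column we write a 10.2 kcal/mol barrier in electronic energy. A single starting conformer underlies the barrier. Beside that entry we add a barrier of 10.1 kcal/mol in free energy at 298 K, Grimme's treatment of low modes. The potential imitates ωB97M-V in def2-TZVPD. The step ends 6.9 kcal/mol above its start in electronic energy. In free energy at 298 K the end lies at 6.5 kcal/mol against the start. Underneath we add 3.3 kcal/mol in electronic energy for the reverse step. The opposite chair lies beyond this step and was not calculated.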